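`[N-:2]=[N+:6]=[O:3].COC[CH:8]=[C:4](C)C>>COC[C@@H:8]1[O:3][N:6]=[N:2][C:4]1(C)C`

`[N-:2]=[N+:6]=[O:3].CC(C)O[CH:8]=[C:4](C)C>>CC(C)O[C@H:8]1[O:3][N:6]=[N:2][C:4]1(C)C`

The two reactions shown share their class: either one, taken from left to right as drawn, is a 1,3-dipolar cycloaddition of nitrous oxide to an alkene.

In the methoxymethyl member and the isopropoxy member alike, the left-hand side holds nitrous oxide, a chain of the three atoms N2, N6 and O3, with a formal negative charge on the terminal N2 and a formal positive charge on the central N6, beside an alkene with its double bond between C4 and C8. C4 bears two methyl groups, and C8 bears one hydrogen and one further group. Each right-hand side is a single molecule, a ring of five atoms running O3, N6, N2, C4, C8 and back to O3, and it carries no formal charges. The new bonds are O3-C8 and N2-C4. C8-C4 drops to a single bond, and O3-N6 drops to a single bond. The one group that is changed stands on C8, an atom whose bonds change, on both sides of each reaction. In the methoxymethyl member it is a methoxymethyl group, joined to C8 through its methylene carbon, which is bonded in turn to the ether oxygen. In the isopropoxy member it is an isopropoxy group, joined to C8 through its oxygen.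

The reaction energies compared are electronic ones, for the gas phase; reactants and products keep the structures optimised at B3LYP-D3(BJ)/def2-SVP, at whichever level their energy is computed; one definition serves both members: right-hand side less left-hand side, taken between the separate, relaxed molecules of the two sides; lower means more negative or less positive, and a lower member is named only where the two differ by more than 1.0 kcal/mol. The reaction energies at B3LYP/def2-SVP are -5.5 kcal/mol (the methoxymethyl member) and -7.5 kcal/mol (the isopropoxy member): the isopropoxy member is lower in reaction energy by 2.0 kcal/mol. Taken at B3LYP-D3(BJ)/def2-SVP, the reaction energy is -10.6 kcal/mol in the methoxymethyl member's case and -12.8 kcal/mol in the isopropoxy member's: a difference of 2.2 kcal/mol, and the isopropoxy member lies lower. Subtracting the methoxymethyl member's reaction energy from the isopropoxy member's gives the energy of a formal exchange: the isopropoxy member's reaction forwards, the methoxymethyl member's backwards. The shifts from B3LYP/def2-SVP to B3LYP-D3(BJ)/def2-SVP are -5.1 kcal/mol (the methoxymethyl member) and -5.3 kcal/mol (the isopropoxy member); the difference was -2.0 kcal/mol and becomes -2.2 kcal/mol: a change of 0.2 kcal/mol. Within the class (245 counted pairs from 216 reactions), this change of level shifts a reaction energy by 4.9 kcal/mol and the difference within a pair by 0.5 kcal/mol, median sizes; in eight pairs out of ten the difference changes by at most 0.9 kcal/mol; a lower member can be named at B3LYP/def2-SVP in 181 pairs: at B3LYP-D3(BJ)/def2-SVP the same member is lower in 165, the other in none, and the call is too close in 16; this pair was itself counted for the class. If a further pair from the class is to be judged, no correction is applied: the difference at B3LYP/def2-SVP is taken over at B3LYP-D3(BJ)/def2-SVP, and eight times out of ten that misses by 0.9 kcal/mol or less; the lower member stays the lower in 165 of 181 pairs that can be ranked; for a single reaction energy the median shift is 4.9 kcal/mol: at least twice a difference's 0.5 kcal/mol; the accuracy of either level is not what these counts test. In this pair the difference changes by 0.2 kcal/mol, within the rule's 0.9 kcal/mol; at B3LYP/def2-SVP as at B3LYP-D3(BJ)/def2-SVP, the lower reaction energy belongs to the isopropoxy member.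

How often such an estimate holds was counted on some computed cases of the class; for further cases it may hold less often.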